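Bonds to track in `O=[C:7]1[CH2:1][C@:8](c2ccccc2)(c2ccccc2F)[O:4]1>>O=[C:7]=[O:4].Fc1ccccc1[C:8](c1ccccc1)=[CH2:1]`: C1-C7 and C8-O4 break, while C1-C8 and O4-C7 each rise to a double bond.

As drawn, from left to right, this step is a loss of carbon dioxide from a beta-lactone ([2+2] cycloreversion to an alkene).

Left side, one molecule: `O=[C:7]1[CH2:1][C@:8](c2ccccc2)(c2ccccc2F)[O:4]1`, a four-membered lactone ring. C7 is the carbonyl carbon, double-bonded to an oxygen outside the ring and single-bonded to C1 and to the ring oxygen O4. C1 is a methylene carbon with two hydrogens, and its heavy neighbours are C7 and C8. C8 closes the ring to O4 and carries two aryl groups: a plain phenyl ring and a second phenyl ring with a fluorine on the carbon next to the one bonded to C8. C8 is drawn as a stereocentre.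

The two breaking bonds lie on opposite sides of the ring, which splits it into two fragments, C7 with O4 and C1 with C8.

Right side, two separate molecules. The first is carbon dioxide, `O=[C:7]=[O:4]`, with C7 as its central carbon, double-bonded to O4 and to the old carbonyl oxygen. The second is the alkene `[CH2:1]=[C:8](c1ccccc1)c1ccccc1F`, with a methylene end at C1 and both aryl groups on C8. In this alkene, C8 has three bonded partners and is no stereocentre. C1 has C8 as its one heavy neighbour, and C8 has no bond to oxygen. The product side holds no four-membered ring.

One set of geometries, optimised at B3LYP-D3(BJ)/def2-SVP, serves both levels; the energies are electronic, in the gas phase; each reaction energy is taken between the separate, relaxed molecules of the two sides. The reaction energy of this step is -9.8 kcal/mol at B3LYP-D3(BJ)/def2-SVP, -16.6 kcal/mol at B3LYP-D3(BJ)/def2-TZVP, a shift of -6.8 kcal/mol. For this class (172 counted steps), the shift has a median of -6.0 kcal/mol, eight of ten from -6.7 kcal/mol to -5.1 kcal/mol; this step, one of those counted, lies under that span. With a further step of this class in hand, the reaction energy at B3LYP-D3(BJ)/def2-TZVP is estimated as the one at B3LYP-D3(BJ)/def2-SVP less 6.0 kcal/mol, with a margin of 0.9 kcal/mol (how far that span reaches from its median); what the margin covers is the shift's spread among the counted steps, not the error of either level. On this step: -9.8 kcal/mol less 6.0 kcal/mol gives -15.8 kcal/mol, where B3LYP-D3(BJ)/def2-TZVP gives -16.6 kcal/mol; the two values lie 0.8 kcal/mol apart, inside the margin; a step beyond the span's end nearer the median can still lie inside the margin, which is the span's longer side.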